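What happens, bond by bond, in `O=[C:1]=[C:5](Cl)Cl.N#C[C:2]#[CH:4]>>N#C[C:2]1=[CH:4][C:5](Cl)(Cl)[C:1]1=O`?

Start with the bonds. C5-C4 and C1-C2 have to form. C5-C1, drawn double, drops to a single bond, and C2-C4, drawn triple, ends up drawn double. The step drawn here, read from left to right, is a [2+2] cycloaddition of a ketene with an alkyne to a cyclobutenone. Partner A is `O=[C:1]=[C:5](Cl)Cl`, which bears C1 and C5, and partner B is `[CH:4]#[C:2]C#N`, which bears C2 and C4.

Now look at what sits on the reacting atoms. C1 carries the oxygen, C5 carries two chlorines, C2 carries the cyano group and C4 carries a hydrogen. The drawing leaves several questions open. Do the new bonds form in one motion, and does one run ahead of the other? Which partner hands electrons to which? What does each partner pay to reach the shape of the saddle point, and how high is that saddle point?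

Go to the saddle point itself. The optimised structure has a single imaginary frequency of 363i cm-1 and C5-C4 at 2.71 Å and C1-C2 at 1.79 Å at the transition state. To say how far each bond has come, note that the charges are IAO charges and the bond orders are of Wiberg's kind, in the IAO basis, at B3LYP-D3(BJ)/def2-SVP. C5-C4 stands at 18% of its change in bond order at the transition state, while C1-C2 stands at 50% of its change in bond order. Along the path C5-C4 lags behind C1-C2. Where does this point lie on the way to the product? The saddle point is early, and along the path the bonds change in one stage.

Now the electrons: partner B has given up 0.13 e of charge at the transition state, and partner A has taken up 0.13 e of charge at the transition state.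

For the energies, unless something else is named, barriers are counted from the separated molecules and given in electronic energy, in the gas phase, at ωB97M-V/def2-TZVP//B3LYP-D3(BJ)/def2-SVP. On the cost of bending the partners into shape, the electronic distortion energy of partner B at B3LYP-D3(BJ)/def2-SVP in the gas phase, 7.4 kcal/mol, is smaller than that of partner A, 26.2 kcal/mol. Against that cost stands an electronic interaction energy of -10.8 kcal/mol between the two distorted partners at the transition state at B3LYP-D3(BJ)/def2-SVP in the gas phase. The climb itself comes out as a barrier of 28.7 kcal/mol at ωB97M-V/def2-TZVP//B3LYP-D3(BJ)/def2-SVP in the gas phase, in electronic energy, above the separated molecules. The step ends with a -51.8 kcal/mol reaction energy at ωB97M-V/def2-TZVP//B3LYP-D3(BJ)/def2-SVP in the gas phase, in electronic energy, between the separate, relaxed molecules of the two sides.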